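A benzene ring and a five-membered ring holding two bonded nitrogens are joined through an amide, and you asked how that link turns: `FC(F)(c1c(C#N)c[c:7](SCC)[c:9](c1)[NH:6][C:3](=[O:2])[C@:4]1([CH3:10])[NH:1]N=C(C1)C(F)(F)F)F`. No bond forms or breaks: this is a rotation about the carbon-nitrogen bond in an N-aryl amide. Read the drawing first. On the benzene ring, C9 carries N6, and its ring neighbour C7 bears an ethylthio group, while a cyano group and a trifluoromethyl group sit on the far side of the ring. The amide carbon C3 holds O2 and reaches C4, a ring carbon that also bears the methyl group C10 and is bonded to N1, which carries H1. The five-membered ring also holds a carbon-nitrogen double bond, whose carbon bears a second trifluoromethyl group. The axis is C3-N6, with O2 and C4 on one end and C9 and H6 on the other. The neural network potential OrbMol v2 gave both geometries and energies.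

The drawing leaves several questions open. Which groups trade places, and how do they pass O2? Does C3-N6 stretch on the way, and does N6 stay in one plane with its neighbours? What becomes of the distances from H6 to N1 and from H1 to O2? Do the two rings stay still?

Begin with the atoms on N6. C9 and H6 trade places: C9 is on the side of O2 before the turn, H6 after the turn. At the saddle point both groups on N6 lean toward O2, one on each face of the carbonyl plane. At the transition state the torsion O2-C3-N6-H6 comes to 67°; it is about 180° before the turn and about 15° after the turn. The torsion angle O2-C3-N6-C9 reads -74° in the transition structure, against about 0° before the turn and about 170° after the turn.

Now look at the amide core. C3-N6 stands at 1.44 Å in the transition structure, against 1.36 Å before the turn and 1.38 Å after the turn. C3-O2 is 1.20 Å at the transition state, against 1.21 Å before the turn and 1.22 Å after the turn. The angle sum at N6 goes from 360° before the turn to about 350° in the transition state and to 357° after the turn.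

Then follow the atoms across the amide. H6···N1 runs from 2.3 Å before the turn to 3.2 Å at the saddle point and to 4.3 Å after the turn. The distance H1···O2 is 3.3 Å at the transition state, against 4.0 Å before the turn and 2.2 Å after the turn.

The rings take part too. A turn about C9-N6 comes with the motion. Before the turn the twist about C9-N6 (zero when flat) is about 5°, at the transition state about 10°, after the turn about 60°. The group joined through C3-C4 turns as well. The torsion N6-C3-C4-C10 goes from about 135° before the turn to -174° in the transition state and to about -90° after the turn.

Last come the energies. The scale is gas-phase electronic energy, from the first minimum, unless noted. The turn crosses a 16.2 kcal/mol barrier in electronic energy and a barrier of 15.9 kcal/mol in free energy (298 K, one atmosphere, Grimme's treatment of low modes). The path was traced from a single initial conformer. The second minimum sits 9.0 kcal/mol above the first in electronic energy, and the free energy of the step at 298 K comes to 8.5 kcal/mol. OrbMol v2 was trained to match ωB97M-V in def2-TZVPD. The saddle point also leaves a barrier of 7.2 kcal/mol in electronic energy for the way back. Only one of the two paths over the top was computed.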